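`CCN(C)C[CH2:4][CH2:8][OH:2]`

The bonds to be made and broken lie among C4, C8, H8 and O2 in the labelled drawing: `CCN(C)C[CH2:4][CH2:8][OH:2]>>[H]/[O+:2]=[C-:8]\[H].CCN(C)C[CH3:4]`. A carbon-hydrogen bond forms, a carbon-carbon bond breaks, a carbon-hydrogen bond breaks and a carbon-oxygen single bond becomes a double bond: this step and the other members of its class, steps that start from one molecule, taken from two public data sets and computed anew, share this pattern of bonds. The sorting looks at the changing bonds and at which of them share an atom, at nothing beyond in the molecule; the members hold up to 10 non-hydrogen atoms.

The reactant is an open-chain amino alcohol: its nitrogen bears an ethyl group, a methyl group and a three-carbon chain that ends in a hydroxyl group. C8 is the end carbon of that chain. It bears O2, C4 and two hydrogens, one of which is H8. O2 bears its own hydrogen and is singly bonded to C8. C4 is the middle methylene of the chain, with two hydrogens, bonded to C8 on one side and on the other to the methylene that stands on nitrogen. In this step C8-C4 breaks, C8-H8 breaks, and C4-H8 forms. C8-O2 rises to a double bond. At the saddle point C4, C8 and H8 make a ring of three atoms, and O2 lies outside it. Two molecules come out. One is a fragment of a single carbon: C8 bears one hydrogen and a formal negative charge, and O2, doubly bonded to it, bears one hydrogen and a formal positive charge. The other is an amine with two ethyl groups and a methyl group on nitrogen, and C4, carrying H8, is the methyl end of the new ethyl group.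

In this class one molecule passes through the saddle point; level, geometries and harmonic frequencies: B3LYP-D3(BJ)/def2-SVP; an ideal gas, 298.15 K, 1 atm; barriers count from the minimum at the reactant end of the path. From electronic to Gibbs free energy a barrier adds three changes: zero-point energy, thermal enthalpy, and entropy times minus the temperature. In free energy the barrier of this step reads 77.1 kcal/mol, in electronic energy 81.9 kcal/mol: they differ by the correction, -4.8 kcal/mol. A lone molecule gives up neither its translation nor much of its rotation on the way up, so the entropy term stays small: -0.1 kcal/mol. 199 steps of the class are counted: their median correction is -4.2 kcal/mol, and four of five run from -6.1 kcal/mol to -3.2 kcal/mol; this step's correction lies inside that range. A margin of 1.9 kcal/mol around the electronic barrier less 4.2 kcal/mol took in at least four in five of these steps: keep it for a further step. Tried on this step: 81.9 kcal/mol with 4.2 kcal/mol taken off comes to 77.7 kcal/mol; the calculation gives 77.1 kcal/mol: 0.6 kcal/mol off, inside the margin.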